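I start from the bonds in `CS[C:1](=[S:4])[O:8][C:6]1([CH:5](F)F)CCC1>>CS[C:1]([SH:4])=[O:8].F[C:5](F)=[C:6]1CCC1`: H5-S4 has to form, H5-C5 has to break, and C6-O8 has to break. That makes one new bond and two broken ones. Now I read the atoms. C5 carries two fluorines and H5. C6 is joined to C5 and to O8, and C6 is a member of a four-membered carbon ring. O8 links C6 to C1. C1 carries S4 and the methylthio group. So H5 has to travel from C5 to S4, across the whole chain of atoms. C5-C6 rises to a double bond. O8-C1 rises to a double bond. C1-S4 drops to a single bond. The step drawn here, read from left to right, is a Chugaev elimination. At the saddle point the reacting atoms form a ring of six atoms: H5, S4, C1, O8, C6 and C5. I take that saddle point and the minima on both sides as optimised at B3LYP-D3(BJ)/def2-SVP. Every other level here is a single point on those optimised structures.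

Three things are open. How high is the barrier? What does the reaction energy come to? By how much does each level shift the barrier against the geometry's own level? I need an energy now. What follows is electronic energy at B3LYP-D3(BJ)/def2-SVP in the gas phase, with each barrier counted from the reactant at its lowest located minimum, wherever nothing else is named. For the step as drawn, the calculation finds a barrier that comes to 47.6 kcal/mol above the reactant at its lowest located minimum, in electronic energy at B3LYP-D3(BJ)/def2-SVP in the gas phase. Beside it I write down a reaction energy that comes to 21.2 kcal/mol between the separate, relaxed molecules of the two sides, in electronic energy at B3LYP-D3(BJ)/def2-SVP in the gas phase.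

I change the basis set and keep the functional. What does B3LYP-D3(BJ)/def2-TZVP make of the step? The step now carries a barrier that comes to 45.1 kcal/mol above the reactant at its lowest located minimum, in electronic energy at B3LYP-D3(BJ)/def2-TZVP//B3LYP-D3(BJ)/def2-SVP in the gas phase. With it comes a reaction energy that comes to 15.7 kcal/mol between the separate, relaxed molecules of the two sides, in electronic energy at B3LYP-D3(BJ)/def2-TZVP//B3LYP-D3(BJ)/def2-SVP in the gas phase. In electronic energy in the gas phase, the change from B3LYP-D3(BJ)/def2-SVP to B3LYP-D3(BJ)/def2-TZVP//B3LYP-D3(BJ)/def2-SVP lowers the barrier, counted from the reactant at its lowest located minimum, by 2.5 kcal/mol.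

Now I go back to the basis set of the geometry's own level and change the functional. How does ωB97X-D/def2-SVP place the saddle point? I write down a barrier that comes to 54.9 kcal/mol above the reactant at its lowest located minimum, in electronic energy at ωB97X-D/def2-SVP//B3LYP-D3(BJ)/def2-SVP in the gas phase. Beside it stands a reaction energy that comes to 21.5 kcal/mol between the separate, relaxed molecules of the two sides, in electronic energy at ωB97X-D/def2-SVP//B3LYP-D3(BJ)/def2-SVP in the gas phase. In electronic energy in the gas phase, the change from B3LYP-D3(BJ)/def2-SVP to ωB97X-D/def2-SVP//B3LYP-D3(BJ)/def2-SVP raises the barrier, counted from the reactant at its lowest located minimum, by 7.3 kcal/mol.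

I keep that functional and change the basis set. What about ωB97X-D/def2-TZVP? Here I find a barrier that comes to 52.6 kcal/mol above the reactant at its lowest located minimum, in electronic energy at ωB97X-D/def2-TZVP//B3LYP-D3(BJ)/def2-SVP in the gas phase. With it comes a reaction energy that comes to 16.4 kcal/mol between the separate, relaxed molecules of the two sides, in electronic energy at ωB97X-D/def2-TZVP//B3LYP-D3(BJ)/def2-SVP in the gas phase. In electronic energy in the gas phase, the change from B3LYP-D3(BJ)/def2-SVP to ωB97X-D/def2-TZVP//B3LYP-D3(BJ)/def2-SVP raises the barrier, counted from the reactant at its lowest located minimum, by 5.0 kcal/mol.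

One level remains, with the basis set of the step before. What does ωB97M-V/def2-TZVP give? I note a barrier that comes to 56.0 kcal/mol above the reactant at its lowest located minimum, in electronic energy at ωB97M-V/def2-TZVP//B3LYP-D3(BJ)/def2-SVP in the gas phase. Beside it I note a reaction energy that comes to 20.6 kcal/mol between the separate, relaxed molecules of the two sides, in electronic energy at ωB97M-V/def2-TZVP//B3LYP-D3(BJ)/def2-SVP in the gas phase. In electronic energy in the gas phase, the change from B3LYP-D3(BJ)/def2-SVP to ωB97M-V/def2-TZVP//B3LYP-D3(BJ)/def2-SVP raises the barrier, counted from the reactant at its lowest located minimum, by 8.4 kcal/mol.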